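`[CH2:8]=[NH+:4][CH2-:9].CC(C)(C)[CH:1]=[CH2:6]>>CC(C)(C)[C@@H:1]1[CH2:9][NH:4][CH2:8][CH2:6]1`

`[CH2:8]=[NH+:4][CH2-:9].COC(=O)O[CH:1]=[CH2:6]>>COC(=O)O[C@H:1]1[CH2:9][NH:4][CH2:8][CH2:6]1`

One class holds both reactions shown: taken from left to right as drawn, either one is a 1,3-dipolar cycloaddition of an azomethine ylide to an alkene.

The single change between the two structures is the group on C1: a tert-butyl group in the tert-butyl member, and a methoxycarbonyloxy group, attached through oxygen, in the methoxycarbonyloxy member. On the left-hand side of each reaction stand two molecules. One is the azomethine ylide, a chain of C8, N4 and C9 in which C8 is doubly bonded to N4, N4 carries a formal positive charge and C9 a formal negative charge. The other is the alkene, in which C1 is doubly bonded to the terminal carbon C6. On the right-hand side stands one uncharged molecule, a saturated five-membered ring of C1, C9, N4, C8 and C6. This ring has two bonds that the left-hand side lacks: C8-C6 forms, and C9-C1 forms. The drawn double bonds are gone: C8-N4 drops to a single bond, and C6-C1 drops to a single bond. The formal charges on N4 and C9 are gone as well. On both sides the changed group is attached directly to C1, an atom whose bonds change: an alkene carbon on the left, and on the right a ring carbon bonded to C9 and C6.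

The same structures, those optimised in the gas phase, are used in both media; the reaction energies compared are electronic ones, from the single level B3LYP-D3(BJ)/def2-SVP; one definition serves both members: right-hand side less left-hand side, taken between the separate, relaxed molecules of the two sides; lower means more negative or less positive, and a lower member is named only where the two differ by more than 1.0 kcal/mol. Taken in the gas phase, the reaction energy is -65.5 kcal/mol in the tert-butyl member's case and -67.6 kcal/mol in the methoxycarbonyloxy member's; the methoxycarbonyloxy member's reaction energy is the lower of the two, by 2.1 kcal/mol. The reaction energies in a conductor-like polarizable continuum model of toluene are -63.8 kcal/mol (the tert-butyl member) and -66.3 kcal/mol (the methoxycarbonyloxy member); the two differ by 2.5 kcal/mol, with the methoxycarbonyloxy member the lower. The difference, the methoxycarbonyloxy member's reaction energy less the tert-butyl member's, is what a formal exchange would cost or give: the methoxycarbonyloxy member's reaction forwards together with the tert-butyl member's backwards. The step from the gas phase to the conductor-like model of toluene changes the reaction energy of the tert-butyl member by +1.7 kcal/mol and that of the methoxycarbonyloxy member by +1.3 kcal/mol; the difference between the two changes by 0.4 kcal/mol, from -2.1 kcal/mol to -2.5 kcal/mol. Within the class (381 counted pairs from 354 reactions), a pair's difference changes by a median of 0.3 kcal/mol, against 2.3 kcal/mol for a reaction energy alone, both as sizes; in eight pairs out of ten the change is 0.5 kcal/mol or less; 298 pairs can be ranked in the gas phase, and in the conductor-like model of toluene the ranking is unchanged in 288, reversed in none and lost, as too close, in 10; that count includes this pair. For a pair of the class that was not counted, take the difference as it stands in the gas phase and use that value in the conductor-like model of toluene: eight pairs out of ten stay within 0.5 kcal/mol; in 288 of the 298 ranked pairs the lower member stays the same; single reaction energies are shifted at least twice as much, 2.3 kcal/mol against 0.3 kcal/mol in the median; the counts compare one setting with the other and give no verdict on the continuum model. The rule, applied to this pair, misses by 0.4 kcal/mol, within the 0.5 kcal/mol allowed; the methoxycarbonyloxy member stays the lower member, in the gas phase and in the conductor-like model of toluene.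

How often such an estimate holds was counted on some computed cases of the class; for further cases it may hold less often.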